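What sits on and next to the reacting atoms? The reaction as drawn is `COC(=O)[C@:1]12C[C@H](C(F)(F)C(F)(F)F)[C@H:9]([CH:2]=[CH:8]1)[O:3][C:6]2=O>>COC(=O)[C:1]1=[CH:8][CH:2]=[CH:9][C@@H](C(F)(F)C(F)(F)F)C1.O=[C:6]=[O:3]`. C1 bears the methyl ester group and a methylene group, and its other two bonds go to the lactone carbonyl carbon C6 and the alkene carbon C8. C9 bears one hydrogen, O3, the alkene carbon C2 and the ring carbon that carries the pentafluoroethyl group. The step drawn here, read from left to right, is a retro-Diels-Alder loss of carbon dioxide from the bicyclic adduct of a 2-pyrone and an alkene.

How are these atoms tied together? C1 and C9 are the bridgeheads of the bicyclic frame, and three bridges of two atoms each run between them. One is C8 and C2, joined by a double bond, each with one hydrogen. One is the methylene group and the carbon with the pentafluoroethyl group. The third is the lactone bridge of C6 and O3, in which C6 also carries a carbonyl oxygen.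

Which bonds are lost? C1-C6 breaks and C9-O3 breaks, and these two bonds are the only ties of the lactone bridge to the frame.

What is new? The bridge leaves as `O=[C:6]=[O:3]`, and O3-C6 rises to a double bond. In the carbocycle, C1-C8 and C2-C9 each rise to a double bond and C8-C2 drops to a single bond, which gives `COC(=O)[C:1]1=[CH:8][CH:2]=[CH:9][C@@H](C(F)(F)C(F)(F)F)C1`, a six-membered ring with a diene. C1 now carries the ester group at one end of that diene, and C9 is its other end.

Geometries from B3LYP-D3(BJ)/def2-SVP; on them electronic energies in the gas phase, barriers from the reactant at its lowest located minimum. This step's barrier reads 36.8 kcal/mol at M06-2X/def2-TZVP and 36.5 kcal/mol at ωB97M-V/def2-TZVP, a move by -0.3 kcal/mol. Its class, 244 steps computed alike, has a median of -0.5 kcal/mol for that change, with eight of ten from -0.7 kcal/mol to -0.2 kcal/mol: this step lies inside that span. For a next step computed alike expect the barrier at ωB97M-V/def2-TZVP within 0.3 kcal/mol of its barrier at M06-2X/def2-TZVP plus the class's median: in the class itself that held for eight of ten or more of the steps. Left as it stands, this step's 36.8 kcal/mol at M06-2X/def2-TZVP lies 0.3 kcal/mol from its barrier at ωB97M-V/def2-TZVP; the class's median added gives a sum of 36.3 kcal/mol, 0.2 kcal/mol away: within the allowance. This step is itself among the 244 steps counted.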